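`COC[C:1]1=[C:7](C(C)(C)C)[O:6][C:4](=[O:10])[C:8]1=[O:3]>>COC[C:1]([C:7](C(C)(C)C)=[O:6])=[C:8]=[O:3].[C-:4]#[O+:10]`

`CC(C)(C)[C:7]1=[C:1](c2ccco2)[C:8](=[O:3])[C:4](=[O:10])[O:6]1>>CC(C)(C)[C:7]([C:1](c1ccco1)=[C:8]=[O:3])=[O:6].[C-:4]#[O+:10]`

One class holds both reactions shown: taken from left to right as drawn, either one is a loss of carbon monoxide from a furan-2,3-dione to an alpha-oxoketene.

Same in both, for my own reference: the left-hand side is one five-membered ring with one oxygen in it and a tert-butyl group on the ring carbon next to that oxygen, and the right-hand side is two molecules, an open-chain alpha-oxoketene and carbon monoxide. Going round the ring: C1, C7, O6, C4, C8, with O10 on C4, O3 on C8, and the ring's carbon-carbon double bond joining C1 and C7.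

Two bonds break in both reactions, O6-C4 and C4-C8, and the ring is gone. No pair of atoms is joined on the right that was unjoined on the left. The differences in the remaining bonds: O6-C7 rises to a double bond, which makes C7 a ketone carbon. C8-C1 rises to a double bond, which gives the ketene unit. C1-C7 drops to a single bond. C4-O10 rises to a triple bond, and those two atoms are the carbon monoxide.

The one group that changes is the one on C1. The methoxymethyl member has a methoxymethyl group there, bonded through its methylene carbon, with the ether oxygen one atom beyond. The 2-furyl member has a furan ring there, bonded through the ring carbon next to the furan oxygen. On both sides the group is bonded directly to C1, an atom whose bonds change, and C1 is next to C8, one end of a broken bond. On the right-hand side C1 is the ketene carbon joined to C8 and C7.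

Reaction energies are ranked with their signs, the more negative being the lower, and not ranked at 1.0 kcal/mol or less apart; neither the kind of energy nor the level changes: each number is an electronic reaction energy at B3LYP-D3(BJ)/def2-SVP; the structures of reactants and products were optimised once, in the gas phase, and both media use them; right-hand side less left-hand side, taken between the separate, relaxed molecules of the two sides: that is either member's reaction energy.

Taken in the gas phase, the reaction energy is 22.3 kcal/mol in the methoxymethyl member's case and 24.6 kcal/mol in the 2-furyl member's: the methoxymethyl member is lower in reaction energy by 2.3 kcal/mol.

In a conductor-like polarizable continuum model of toluene the methoxymethyl member shows a reaction energy of 23.2 kcal/mol, the 2-furyl member one of 25.2 kcal/mol; the methoxymethyl member's reaction energy is the lower of the two, by 2.0 kcal/mol.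

On paper, the 2-furyl member's reaction forwards and the methoxymethyl member's backwards add up to an exchange, whose energy is the 2-furyl member's reaction energy less the methoxymethyl member's.

On going from the gas phase to the conductor-like model of toluene the reaction energy of the methoxymethyl member shifts by +0.9 kcal/mol, the one of the 2-furyl member by +0.6 kcal/mol: the difference goes from +2.3 kcal/mol to +2.0 kcal/mol, a change of 0.3 kcal/mol.

From 235 reactions of this class 341 pairs were formed and counted: the median sizes are 0.9 kcal/mol for the shift of a reaction energy and 0.2 kcal/mol for the change of a difference; in eight pairs out of ten the change stays at 0.5 kcal/mol or less; a lower member is named in the gas phase in 196 pairs; in the conductor-like model of toluene that member stays lower in 190, gives way in none, and the call is too close in 6; that count includes this pair.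

If a further pair from the class is to be judged, the difference in the gas phase serves as the estimate in the conductor-like model of toluene, to within 0.5 kcal/mol eight times out of ten; the lower member stays the lower in 190 of 196 pairs that can be ranked; single reaction energies are shifted at least twice as much, 0.9 kcal/mol against 0.2 kcal/mol in the median; the accuracy of the continuum model is not what these counts test.

In this pair the difference changes by 0.3 kcal/mol, within the rule's 0.5 kcal/mol; in the gas phase as in the conductor-like model of toluene, the lower reaction energy belongs to the methoxymethyl member.

How often such an estimate holds was counted on some computed cases of the class; for further cases it may hold less often.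

On the same geometries the more reliable ωB97M-V/def2-TZVP gives gas-phase reaction energies of +15.6 kcal/mol for the methoxymethyl member and +16.0 kcal/mol for the 2-furyl member. By those values the two reaction energies are too close to rank. In toluene, by the same solvent shifts as above, they become +16.5 kcal/mol for the methoxymethyl member and +16.6 kcal/mol for the 2-furyl member, so there the two reaction energies are too close to rank.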